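`F[C:7]([CH:5]=[CH2:6])=[CH2:2].O=C1OC(=O)[CH:1]=[CH:4]1`

We start with the bonds. C6-C4 forms and C2-C1 forms; these two join the ends of `F[C:7]([CH:5]=[CH2:6])=[CH2:2]` to the ring carbons C4 and C1 of `O=C1OC(=O)[CH:1]=[CH:4]1`. Inside the fluorinated partner, C6-C5 drops to a single bond, C7-C2 drops to a single bond, and C5-C7 rises to a double bond. In the anhydride, C4-C1 drops to a single bond. What we draw at the end is `O=C1OC(=O)[C@@H:1]2[CH2:2][C:7](F)=[CH:5][CH2:6][C@H:4]12`, with the fluorine still on C7.

At the saddle point the reacting atoms C1, C2, C7, C5, C6 and C4 form a ring of six atoms, and the arrangement is exo. The saddle point and the minima on both sides of it were optimised at B3LYP-D3(BJ)/def2-SVP; every other level we write on the board is a single point on those geometries.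

Now we need a convention before we write any energy: unless something else is named, an energy here is an electronic energy at B3LYP-D3(BJ)/def2-SVP in the gas phase, and a barrier is counted from the separated molecules.

How high is the barrier at the geometry's own level? The calculation finds a 9.8 kcal/mol barrier in electronic energy above the separated molecules at B3LYP-D3(BJ)/def2-SVP in the gas phase. And where does the product lie? We get a -45.2 kcal/mol reaction energy in electronic energy between the separate, relaxed molecules of the two sides at B3LYP-D3(BJ)/def2-SVP in the gas phase.

What does a different level give on the same geometries? We begin with the second level that carries the same basis set, which yields an 8.0 kcal/mol barrier in electronic energy above the separated molecules at PBE0-D3(BJ)/def2-SVP//B3LYP-D3(BJ)/def2-SVP in the gas phase. As for the shift, in electronic energy in the gas phase, the change from B3LYP-D3(BJ)/def2-SVP to PBE0-D3(BJ)/def2-SVP//B3LYP-D3(BJ)/def2-SVP lowers the barrier, counted from the separated molecules, by 1.8 kcal/mol.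

Next we keep that name and change the basis set, and we write down a 10.2 kcal/mol barrier in electronic energy above the separated molecules at PBE0-D3(BJ)/def2-TZVP//B3LYP-D3(BJ)/def2-SVP in the gas phase. Against our starting level, in electronic energy in the gas phase, the change from B3LYP-D3(BJ)/def2-SVP to PBE0-D3(BJ)/def2-TZVP//B3LYP-D3(BJ)/def2-SVP moves the barrier, counted from the separated molecules, by 0.3 kcal/mol, which counts as about the same.

Then we turn to the next name on the board, and on the same geometries we obtain a 12.4 kcal/mol barrier in electronic energy above the separated molecules at M06-2X/6-31G(d)//B3LYP-D3(BJ)/def2-SVP in the gas phase. Its reaction energy is a -49.6 kcal/mol reaction energy in electronic energy between the separate, relaxed molecules of the two sides at M06-2X/6-31G(d)//B3LYP-D3(BJ)/def2-SVP in the gas phase. For the barrier, in electronic energy in the gas phase, the change from B3LYP-D3(BJ)/def2-SVP to M06-2X/6-31G(d)//B3LYP-D3(BJ)/def2-SVP raises the barrier, counted from the separated molecules, by 2.6 kcal/mol.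

Two levels remain, one name with two basis sets. For one of them, in electronic energy in the gas phase, the change from B3LYP-D3(BJ)/def2-SVP to ωB97X-D/def2-SVP//B3LYP-D3(BJ)/def2-SVP raises the barrier, counted from the separated molecules, by 4.0 kcal/mol. For the other, in electronic energy in the gas phase, the change from B3LYP-D3(BJ)/def2-SVP to ωB97X-D/6-311+G(d,p)//B3LYP-D3(BJ)/def2-SVP raises the barrier, counted from the separated molecules, by 5.4 kcal/mol.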